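`Fc1c(F)c(F)c(/[CH:4]=[S+:9]/[O-:2])c(F)c1F.CS[CH:5]=[CH2:6]>>CS[C@H:5]1[C@@H:4](c2c(F)c(F)c(F)c(F)c2F)[S:9][O:2][CH2:6]1`

`Fc1ccc(/[CH:4]=[S+:9]/[O-:2])cc1.CS[CH:5]=[CH2:6]>>CS[C@@H:5]1[C@H:4](c2ccc(F)cc2)[S:9][O:2][CH2:6]1`

The two reactions shown share their class: either one, taken from left to right as drawn, is a 1,3-dipolar cycloaddition of a sulfine (a thiocarbonyl oxide) to an alkene.

The single change: the pentafluorophenyl member carries a pentafluorophenyl group on C4, the 4-fluorophenyl member a 4-fluorophenyl group there.

Left-hand side of each reaction: two separate molecules. One is the sulfine, where C4 holds one hydrogen and the aryl group and is double-bonded to S9, and S9 carries O2. S9 has a formal plus charge, O2 a formal minus charge. The other is the alkene that both members share, with C5 double-bonded to C6, a methylthio group on C5, and C6 as a methylene end.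

Right-hand side: one molecule, a saturated ring of five atoms running C4, C5, C6, O2, S9 and back to C4, with the formal charges gone. Two bonds form, C4-C5 and O2-C6, in both members. C4-S9 drops to a single bond, and C5-C6 drops to a single bond. No bond is gone outright.

The changed group stands directly on C4, an atom whose bonds change, on both sides: on the left on the sulfine carbon, on the right on the ring carbon bonded to C5 and S9. The four positions that differ within the group lie further off: the two ring carbons flanking the carbon attached to C4, and the two beyond them, hold fluorine in the pentafluorophenyl member and hydrogen in the 4-fluorophenyl member.

One definition serves both members: right-hand side less left-hand side, taken between the separate, relaxed molecules of the two sides; reactants and products keep the structures optimised at B3LYP-D3(BJ)/def2-SVP, where their harmonic frequencies are computed as well; the reaction energies compared come from the single level B3LYP-D3(BJ)/def2-SVP, for the gas phase; which member has the lower, that is the more negative, reaction energy is said only for differences above 1.0 kcal/mol; a molecule's zero-point-corrected energy takes in, beside the electronic energy, the energy that its harmonic vibrations keep at absolute zero.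

In electronic energy the reaction energy of the pentafluorophenyl member is -37.6 kcal/mol and that of the 4-fluorophenyl member -39.7 kcal/mol: the 4-fluorophenyl member is lower in reaction energy by 2.1 kcal/mol.

In the zero-point-corrected energy the pentafluorophenyl member shows a reaction energy of -33.0 kcal/mol, the 4-fluorophenyl member one of -34.7 kcal/mol: the 4-fluorophenyl member is lower in reaction energy by 1.7 kcal/mol.

The difference, the 4-fluorophenyl member's reaction energy less the pentafluorophenyl member's, is what a formal exchange would cost or give: the 4-fluorophenyl member's reaction forwards together with the pentafluorophenyl member's backwards.

From electronic energy to the zero-point-corrected energy, +4.6 kcal/mol is the shift of the pentafluorophenyl member's reaction energy and +5.0 kcal/mol that of the 4-fluorophenyl member's: the difference goes from -2.1 kcal/mol to -1.7 kcal/mol, a change of 0.4 kcal/mol.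

For 480 pairs from 376 reactions of the class, the median sizes are 4.8 kcal/mol for the shift of a reaction energy and 0.2 kcal/mol for the change of a difference; in eight pairs out of ten the change stays at 0.4 kcal/mol or less; ranking is possible in electronic energy for 374 pairs: in the zero-point-corrected energy the ranking comes out the same in 360, opposite in none, too close to call in 14; this pair was itself counted.

Given a further pair from this class, the difference in electronic energy serves as the estimate in the zero-point-corrected energy, to within 0.4 kcal/mol eight times out of ten; the ranking is kept in 360 of 374 ranked pairs; one reaction energy alone shifts by 4.8 kcal/mol in the median, at least double the 0.2 kcal/mol of a difference; the counts compare one setting with the other and give no verdict on the harmonic treatment.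

In this pair the difference changes by 0.4 kcal/mol, within the rule's 0.4 kcal/mol; in electronic energy as in the zero-point-corrected energy, the lower reaction energy belongs to the 4-fluorophenyl member.

How often such an estimate holds was counted on some computed cases of the class; for further cases it may hold less often.

The def2-SVP basis is too small for the bonds of oxidised sulfur. For steps of this kind the more reliable ωB97M-V/def2-TZVP puts the electronic reaction energy about 8 kcal/mol higher than B3LYP-D3(BJ)/def2-SVP does.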